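Question: for the rearrangement `C/[CH:3]=[C:5](\O)[C@@H:1](C)[O:4]O>>C[C@@H:3]([O:4]O)/[C:5](O)=[CH:1]\C`, which bonds change, what does the transition state look like, and how high is the barrier?

The answer begins with the drawn structures. The reactant is `C/[CH:3]=[C:5](\O)[C@@H:1](C)[O:4]O` and the product is `C/[CH:1]=[C:5](/O)[C@@H:3](C)[O:4]O`, one molecule on each side. Three carbons carry the change: C1, C5 and C3. In the reactant C1 is a saturated carbon that bears a methyl group, a hydrogen and the hydroperoxy group through O4. C5 is the carbon between the other two and bears a hydroxyl group. C3 is an alkene carbon with a methyl group and a hydrogen. In the product the roles of the two outer carbons are exchanged. At the oxygen, C3-O4 forms and C1-O4 breaks. Within the carbon chain, C5-C3 drops to a single bond and C1-C5 rises to a double bond. The reacting atoms C1, C5, C3 and O4 close a ring of four atoms at the transition state.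

What would one expect from the structures alone? The forecaster reasoned that the two outer carbons are almost alike in their substituents, so that the two sides should lie close in energy. It reasoned that the oxygen should therefore sit about evenly between the two carbons, and that neither carbon-oxygen bond should be further along than the other. The forecaster judged a shift of this kind to be electronically unfavourable for a closed-shell migrating group, so both partial bonds should be strongly stretched. It pictured charge separation between the carbon unit and the hydroperoxy group, which the hydroxyl and methyl groups could ease only in part, and it expected this to be costly with no medium around the molecule.

Now the geometry of the saddle point. The calculation gives C3-O4 at 2.20 Å and C1-O4 at 2.25 Å at the transition state. On the forming bond: the forecast of 2.14 Å for C3-O4 was 0.06 Å too short, which counts as a hit. On the breaking bond: the forecast of 2.16 Å for C1-O4 was 0.09 Å too short, which counts as a hit.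

How far has each bond come? A word on terms: by bond order is meant the Wiberg bond order in the IAO basis, by charge the IAO charge, at B3LYP-D3(BJ)/def2-SVP on the data set's geometries. The calculation gives a bond order of 0.36 for C3-O4 at the transition state and a bond order of 0.34 for C1-O4. As shares of the whole change: C3-O4 stands at 38% of its change in bond order, and C1-O4 stands at 66% of its change in bond order. On the two carbon-oxygen bonds set side by side: the blind forecast that the two bonds would be equally far along at the transition state does not hold: at the transition state, C1-O4 is further along than C3-O4. The carbon chain shows a bond order of 1.39 for C5-C3 at the transition state and a bond order of 1.39 for C1-C5. On the average of the two carbon-oxygen bonds: the two forming and breaking bonds have made 52% of their change in bond order on average, and the transition state is central.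

How is the charge spread over the ring? The calculation puts -0.38 e on O4 at the transition state, with -0.06 e on C3 and -0.03 e on C1.

Only now the energies. On the convention: what follows is electronic energy at B3LYP-D3/TZVP in the gas phase wherever nothing else is named, with each barrier counted from the reactant as the data set optimised it on its own. The saddle point and the energies, at B3LYP-D3/TZVP, come from the RGD1 data set, which assigned the saddle point to this reaction with a trained classifier and reports no path followed from it at a DFT level; ours, on the data set's geometries, are the bond orders and charges, at B3LYP-D3(BJ)/def2-SVP. For the forward reaction the calculation gives a 48.1 kcal/mol barrier in electronic energy at B3LYP-D3/TZVP in the gas phase (above the reactant as the data set optimised it on its own). On this height: the blind forecast of 38.0 kcal/mol for the barrier in electronic energy at B3LYP-D3/TZVP in the gas phase (above the reactant as the data set optimised it on its own) was 10.1 kcal/mol too low. Between the two sides the calculation gives a reaction energy of -1.5 kcal/mol in electronic energy at B3LYP-D3/TZVP in the gas phase (between the molecules of the two sides, each as the data set optimised it on its own). For the way back the calculation gives a 49.6 kcal/mol reverse barrier in electronic energy at B3LYP-D3/TZVP in the gas phase (above the product as the data set optimised it on its own).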